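The bonds in question belong to a single step at palladium, `[Pd+:2]<-1(<-[P:3](CCC[P:1]1(C)C)(C)C)[CH2:4][CH2:6]c1c(c(ccc1)Cl)-c1csc(Nc2ccc(C(C)(C)C)cc2)n1>>[PdH+:2]<-1<-2(<-[CH:6](=[CH2:4]1)c1c(-c3nc(sc3)Nc3ccc(cc3)C(C)(C)C)c(Cl)ccc1)<-[P:3](C)(C)CCC[P:1]2(C)C`. By the drawing, Pd2-H6 forms, and C6-H6 breaks; C6 joins Pd2 as part of the bound alkene. The step is a beta-hydride elimination at cationic palladium. An arrow shows a ligand atom that lends electrons to the metal, and arrows from neighbouring carbons stand together for one side-on hold. The source of geometries and energies is a neural network potential named OrbMol v2.

Reading the starting drawing outward from the metal, Pd2 carries the alkyl chain through C4, a methylene carbon bonded in turn to C6. This second carbon bears H6, another hydrogen and an aromatic ring. That ring has a thiazole on the carbon neighbouring the point of attachment, and a chlorine on the carbon after it. The thiazole leads through a nitrogen carrying one hydrogen to a phenyl ring with a tert-butyl group para to that nitrogen. In the starting complex Pd2 holds bis(dimethylphosphino)propane. Its atoms P1 and P3 each carry two methyl groups and together close a chelate ring around the metal. In the final drawing, C4 keeps both its hydrogens, while C6 keeps its aromatic ring and its remaining hydrogen.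

The drawing leaves several matters open. Does anything beyond the drawn atoms touch the metal at the start? At the start H6 and C6 are held by Pd2 in an agostic contact, which the drawing leaves out. Which atoms stand opposite one another on the metal, and does that arrangement change? At the start C4 stands across Pd2 from P1, at the end the former H6 from P3, and no rearranged form was computed. What charge does the whole assembly carry, and is a partner ion present? The complex holds a single positive charge, and no counterion was included.

How far does H6 travel between C6 and the metal? C6-H6 moves from 1.18 Å in the starting form to 1.68 Å at the top of the barrier, and Pd2-H6 runs from 1.59 Å at the top of the barrier to 1.57 Å in the final form. How do the other contacts respond along the way? Pd2-C6 goes from 2.35 Å in the starting form to 2.28 Å at the top of the barrier, while Pd2-C4 is 2.04 Å in the starting form, 2.15 Å at the top of the barrier and 2.30 Å in the final form. C4-C6 runs from 1.50 Å in the starting form to 1.41 Å at the top of the barrier and to 1.36 Å in the final form. Pd2-P3 is 2.24 Å in the starting form, 2.31 Å at the top of the barrier and 2.36 Å in the final form, and in the starting form Pd2-P1 is 2.35 Å, at the top of the barrier 2.29 Å, in the final form 2.24 Å.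

How much does the passage cost, and where does it end? OrbMol v2 was fitted to ωB97M-V/def2-TZVPD; a small network trained at this level on like steps corrected its electronic energies. The energies follow on that footing. Numbers mean gas-phase electronic energy, measured from the starting form, where nothing else is named. The step requires a climb of 4.9 kcal/mol in electronic energy to the saddle point. The path was followed from a single starting conformer. The step ends 2.1 kcal/mol above its start in electronic energy. Electronic energies include no zero-point energy, while a hydrogen moves in this step. What happens once heat and entropy enter? The thermal terms stem from the potential without the correction. These terms give 3.7 kcal/mol as the free energy of activation at 298 K and one atmosphere (Grimme's treatment of low modes). The free energy of the step at 298 K comes to 1.2 kcal/mol. How firmly can these figures be read? In one direction, forward or back, the barrier lies near the method's error.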